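In the reactant `[H]/[N:4]=[CH:7]/[C:9](=C)[CH:6]([NH2:3])NC`, C6 carries a hydrogen, an amino group built on N3 and a methylamino group, and its neighbour C9 carries a terminal methylene. Drawn with its labels, the step is `[H]/[N:4]=[CH:7]/[C:9](=C)[CH:6](NC)[NH2:3]>>C=[C:9]=[CH:7][NH2:4].[H]/[N:3]=[CH:6]/NC`. A hydrogen-nitrogen bond forms, a carbon-carbon bond breaks, a hydrogen-nitrogen bond breaks, a carbon-carbon single bond becomes a double bond, a carbon-nitrogen single bond becomes a double bond and a carbon-nitrogen double bond becomes a single bond: this step and the other members of its class, steps that start from one molecule, taken from a public data set and computed anew, share this pattern of bonds. The class takes in which changing bonds share an atom and leaves out all else in a structure; in size the members go up to 10 non-hydrogen atoms.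

Where does the moving hydrogen start, and where does it end? H3 is one of the two hydrogens on N3. The imine nitrogen N4 bears one hydrogen and a double bond to C7, which bears one hydrogen of its own. N3-H3 breaks and N4-H3 forms.

Which bond of the skeleton is cut? C9-C6 breaks, and the one molecule becomes two. At the saddle point the reacting atoms form a ring of six atoms: N3, H3, N4, C7, C9 and C6.

What comes out? One product is `C=[C:9]=[CH:7][NH2:4]`: C7-C9 rises to a double bond and C7-N4 drops to a single bond. C9 now has double bonds to C7 and to its methylene carbon, and N4 bears two hydrogens. The other product is `[H]/[N:3]=[CH:6]/NC`: C6-N3 rises to a double bond, and N3 now bears one hydrogen.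

Barriers from the minimum at the reactant end of the path, in electronic energy, in the gas phase, on geometries optimised at B3LYP-D3(BJ)/def2-SVP. Between M06-2X/def2-TZVP and ωB97M-V/def2-TZVP this step's barrier moves by +1.5 kcal/mol: from 42.0 kcal/mol to 43.5 kcal/mol. In its class, 46 steps computed alike, the same change comes to +1.7 kcal/mol in the median and to between +1.1 kcal/mol and +2.3 kcal/mol in eight of ten: this step lies inside that span. For a next step computed alike expect the barrier at ωB97M-V/def2-TZVP within 0.6 kcal/mol of its barrier at M06-2X/def2-TZVP plus the class's median: in the class itself that held for eight of ten or more of the steps. This step's own barriers, 42.0 kcal/mol at M06-2X/def2-TZVP and 43.5 kcal/mol at ωB97M-V/def2-TZVP, differ by 1.5 kcal/mol; once the median is added the distance is 0.2 kcal/mol (the sum: 43.7 kcal/mol): within the allowance. This step belongs to the 46 steps counted.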